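The bonds that have to be made and broken can be read from the labelled reaction `C[S@:6](=[O:1])[CH2:5][CH2:9]C(F)(F)F>>C[S:6][OH:1].FC(F)(F)[CH:9]=[CH2:5]`. As drawn, from left to right, this step is a sulfoxide syn elimination. H9-O1 is the one bond to be made, and H9-C9 and C5-S6 are the two to be broken. The reactant `C[S@:6](=[O:1])[CH2:5][CH2:9]C(F)(F)F` is an open-chain sulfoxide with no formal charge drawn on any atom. Its sulfur, S6, is drawn as a stereocentre and is bonded to three atoms: the carbon of a methyl group, the oxygen O1 through a double bond, and the methylene carbon C5. C5 is bonded to S6 and C9 and carries two hydrogens. C9 carries the trifluoromethyl group, one hydrogen that bears no label, and the named hydrogen H9. The atoms that react therefore form one unbranched stretch of the molecule, running O1, S6, C5, C9, H9, and O1 and C9 are separated by S6 and C5. No second reactant takes part, and one molecule gives two. The methyl group on sulfur and the trifluoromethyl group on C9 keep their bonds to these atoms. In the sulfenic acid `C[S:6][OH:1]`, O1 now bears the former H9 and is singly bonded to sulfur, which has lost C5 and keeps its methyl group. C9-C5 rises to a double bond in the alkene `[CH2:5]=[CH:9]C(F)(F)F`, where C5 is a methylene end and C9 bears one hydrogen and the trifluoromethyl group. Gas phase, electronic energies, barriers from the reactant at its lowest located minimum; the geometries come from B3LYP-D3(BJ)/def2-SVP. +1.5 kcal/mol: by so much this step's barrier moves from M06-2X/def2-TZVP, 32.4 kcal/mol, to ωB97M-V/def2-TZVP, 33.9 kcal/mol. Of its class 48 steps are computed alike: for them that move has a median of +1.6 kcal/mol, and eight of ten lie between +1.1 kcal/mol and +1.8 kcal/mol: this step lies inside that span. The barrier at M06-2X/def2-TZVP with the class's median added came within 0.5 kcal/mol of the barrier at ωB97M-V/def2-TZVP in eight of ten or more of these steps: allow for as much on a next step of the class. This step's own sum, 34.0 kcal/mol, misses its barrier at ωB97M-V/def2-TZVP by 0.1 kcal/mol: within the allowance; taken as it is, the barrier at M06-2X/def2-TZVP misses that at ωB97M-V/def2-TZVP by 1.5 kcal/mol; this step is one of the 48 steps counted.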